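How high is the barrier of the step `C(Oc1cc(cnc1)-c1nn[c:1](o1)[CH:2]=[CH2:7])[C@H]1N[C@@H]2C[C@@H]2C1.C[CH:5]C>>o1c(nn[c:1]1[CH:2][CH2:7][CH:5](C)C)-c1cncc(c1)OC[C@@H]1C[C@H]2C[C@H]2N1`, and how long is C7-C5 at its transition state?

The forecaster thought of an attack by the isopropyl radical on the terminal vinyl carbon C7 that would leave a new radical on C2. That new radical was expected to sit next to the oxadiazole ring and spread into it, much like a benzylic radical. The forecaster reasoned from the barrier of a simple alkyl radical adding to an unactivated alkene. The forecaster argued that two methyl groups would make the isopropyl radical nucleophilic and that the oxadiazole ring would lower the acceptor orbital of the alkene. Charge should then flow from the radical to the alkene in the transition state, and that polar match should lower the barrier. The stabilisation of the forming radical should lower it as well. The forecaster also expected an attraction between the two partners before reaction to add to the apparent barrier, since dispersion would hold them together. The forecaster judged the barrier by balancing these effects. For the forming bond, the forecaster reasoned that a strong sigma bond would replace a pi bond and that the step would release energy. The transition state should therefore be early, with a long C7-C5 distance.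

What happens here is an addition of a carbon radical to the unsubstituted end of a vinyl arene. The drawn structures fix what has to change. C7-C5 forms, C7-C2 falls to a single bond, and C2 carries the unpaired electron in the product `CC(C[CH]c1nnc(o1)-c1cncc(c1)OC[C@@H]1C[C@@H]2[C@@H](C2)N1)C`.

The scale is gas-phase electronic energy, from the partners' complex. The origin of the energies and geometries is a neural network potential named OrbMol v2.

The step has a barrier of 6.1 kcal/mol. The blind forecast of 6.5 kcal/mol for the barrier was 0.4 kcal/mol too high. For the step as a whole, the computation gives a reaction energy that comes to -30.6 kcal/mol from the first minimum to the last. One arrangement and conformer of the partners was followed, and a lower one may exist.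

Turning to the geometry, the alkene bond of the substrate appears as C7-C2 at 1.33 Å in the path's first minimum, C7-C2 at 1.35 Å at the saddle and C7-C2 at 1.49 Å at the path's product end. The bond between the vinyl group and the ring shows C2-C1 of length 1.45 Å at the path's start, C2-C1 at 1.44 Å at the transition state and C2-C1 at 1.38 Å at the path's end. The optimised structures give the new bond as C7-C5 at 1.54 Å at the path's end, and C7-C5 at 2.36 Å in the transition state. The forecast of 2.32 Å for C7-C5 turned out 0.04 Å too short. The potential approximates ωB97M-V/def2-TZVPD.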